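Start with what sits at the reacting atoms of `CC(C)[C@H]1[C@H](C)[C@@:6]2(C)[N:8]=[CH:2][C@@H:5]1[N:4]=[N:9]2>>CC(C)[C@H]1[C@H](C)[C:6](C)=[N:8][CH:2]=[CH:5]1.[N:4]#[N:9]`: C6 bears a methyl group and C5 a hydrogen, the ring carbon next to C6 carries a second methyl group, and the ring carbon next to C5 carries an isopropyl group. As drawn, from left to right, this step is a retro-Diels-Alder loss of dinitrogen from the bicyclic adduct of an azine and an alkene. What is the reactant? It is a bicycle with C6 and C5 as its bridgeheads, joined by three bridges of two atoms each: N8 double-bonded to C2, N9 double-bonded to N4, and the two substituted ring carbons joined by a single bond. Which bonds go? C6-N9 breaks and N4-C5 breaks, and the bridge of N9 and N4 leaves as dinitrogen, in which N9-N4 rises to a triple bond. What remains? The product `C[C:6]1=[N:8][CH:2]=[CH:5][C@@H](C(C)C)[C@@H]1C` is a six-membered ring holding one nitrogen atom. In it C6-N8 rises to a double bond, C5-C2 rises to a double bond, and C2-N8 drops to a single bond. C6 now bears no nitrogen but N8, and C5 bears no nitrogen at all. Both barriers are electronic energies in the gas phase, counted from the reactant at its lowest located minimum, on geometries from B3LYP-D3(BJ)/def2-SVP. From M06-2X/def2-TZVP to ωB97M-V/def2-TZVP this step's barrier goes from 9.5 kcal/mol to 10.8 kcal/mol: by +1.3 kcal/mol. Eight of ten of the 376 steps of its class computed alike show a move between +1.2 kcal/mol and +1.5 kcal/mol, with a median of +1.3 kcal/mol: this step lies inside that span. Take the barrier at M06-2X/def2-TZVP of a next step computed alike and add the median of its class; the barrier at ωB97M-V/def2-TZVP should lie within 0.2 kcal/mol of that: eight of ten or more of the counted steps lay inside. With nothing added this step's barriers at M06-2X/def2-TZVP and at ωB97M-V/def2-TZVP lie 1.3 kcal/mol apart; once the median is added the distance is 0.0 kcal/mol (the sum: 10.8 kcal/mol): within the allowance. This step is itself among the 376 steps counted.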